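Six atoms make up the ring in which the bonds change, and the labels in the reaction mark them: `CO[C:9]([CH:7]=[CH2:6])=[CH2:8].C[C:4](C(=O)C(F)(F)F)=[CH2:3]>>CO[C:9]1=[CH:7][CH2:6][CH2:3][C@@:4](C)(C(=O)C(F)(F)F)[CH2:8]1`. As drawn, from left to right, this step is a Diels-Alder reaction. Follow the ring round by its labels: C6, C7, C9, C8, C4, C3. One molecule carries its methoxy group on C9; the other carries a methyl group and the trifluoroacetyl group on C4. Two bonds form, C6-C3 and C8-C4. C6-C7, C9-C8 and C3-C4 each drop to a single bond, and C7-C9 rises to a double bond. The product is a six-membered ring with the methoxy group still on C9. The calculated transition state is endo, with trifluoroacetyl as the reference group, and s-cis.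

How high does the path climb between these two ends? And when a chemist quotes one number for that climb, which number is it? One saddle point can carry several barriers, all of them correct.

The setting, unless another is named: electronic energy, ωB97M-V/def2-TZVP//B3LYP-D3(BJ)/def2-SVP, the gas phase, with a barrier measured from the separated molecules. On that footing the step has a 17.0 kcal/mol barrier in electronic energy above the separated molecules at ωB97M-V/def2-TZVP//B3LYP-D3(BJ)/def2-SVP in the gas phase.

What happens to this number once the molecules vibrate? Zero-point energy is the vibrational energy that a molecule keeps even at absolute zero. With that term included, the step has an 18.6 kcal/mol barrier in electronic energy with zero-point energy above the separated molecules at ωB97M-V/def2-TZVP//B3LYP-D3(BJ)/def2-SVP in the gas phase. Going from electronic energy to electronic energy with zero-point energy at B3LYP-D3(BJ)/def2-SVP in the gas phase raises the barrier, counted from the separated molecules, by 1.6 kcal/mol.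

What does enthalpy do to the number? In enthalpy the step shows a 17.9 kcal/mol barrier in enthalpy above the separated molecules at ωB97M-V/def2-TZVP//B3LYP-D3(BJ)/def2-SVP in the gas phase. Going from electronic energy to enthalpy at B3LYP-D3(BJ)/def2-SVP in the gas phase moves the barrier, counted from the separated molecules, by 0.9 kcal/mol: the two values count as about the same.

Free energy comes next, and here two further choices open: how the low modes are handled, and which standard state applies. With the harmonic treatment the step has a 32.2 kcal/mol barrier in free energy (harmonic, 1 atm) above the separated molecules at ωB97M-V/def2-TZVP//B3LYP-D3(BJ)/def2-SVP in the gas phase. Going from electronic energy to free energy (harmonic, 1 atm) at B3LYP-D3(BJ)/def2-SVP in the gas phase raises the barrier, counted from the separated molecules, by 15.2 kcal/mol. Treating the low modes after Grimme gives a 32.8 kcal/mol barrier in free energy (low modes after Grimme, 1 atm) above the separated molecules at ωB97M-V/def2-TZVP//B3LYP-D3(BJ)/def2-SVP in the gas phase. The molar standard state gives a 30.3 kcal/mol barrier in free energy (harmonic, 1 M) above the separated molecules at ωB97M-V/def2-TZVP//B3LYP-D3(BJ)/def2-SVP in the gas phase. With the low modes after Grimme, that standard state gives a 30.9 kcal/mol barrier in free energy (low modes after Grimme, 1 M) above the separated molecules at ωB97M-V/def2-TZVP//B3LYP-D3(BJ)/def2-SVP in the gas phase.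

Where does the step lead, once past the saddle point? The calculation finds a reaction energy of -28.9 kcal/mol in electronic energy between the minima at the two ends of the path at B3LYP-D3(BJ)/def2-SVP in the gas phase. The step has a reaction energy of -32.6 kcal/mol in electronic energy between the minima at the two ends of the path at ωB97M-V/def2-TZVP//B3LYP-D3(BJ)/def2-SVP in the gas phase.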